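`C/[N+:9]([O-:3])=[CH:7]/C#N.CCN(C)[C:8]#[N:6]`

Read from the structures as drawn, a cyano group and one hydrogen sit on C7 of the first molecule, a methyl group sits on the neighbouring N9, and C8 of the second molecule carries a nitrogen bearing an ethyl group and a methyl group: `C/[N+:9]([O-:3])=[CH:7]/C#N.CCN(C)[C:8]#[N:6]>>CCN(C)[C:8]1=[N:6][C@H:7](C#N)[N:9](C)[O:3]1`. The step drawn here, read from left to right, is a 1,3-dipolar cycloaddition of a nitrone to a nitrile. The nitrone on the left contains a chain of three atoms, C7, N9 and O3, with the double bond C7-N9, a formal positive charge on N9 and a formal negative charge on O3. The nitrile partner ends in the triple bond C8-N6, and N6 bears no substituent. The right side is a single molecule that carries no formal charges and holds a five-membered ring of O3, C8, N6, C7 and N9. Two bonds form: C7-N6 joins the nitrone carbon to the nitrile nitrogen, and O3-C8 joins the nitrone oxygen to the nitrile carbon. No bond between two atoms is gone from the drawing. C7-N9 drops to a single bond, and N6-C8, triple on the left, is a double bond in the ring. On the right, C7 is a stereocentre, drawn with one defined configuration. The geometries come from B3LYP-D3(BJ)/def2-SVP and stay the same at both levels; all energies are electronic energies in the gas phase; by reaction energy is meant the difference between the separate, relaxed molecules of the two sides. The reaction energy of this step is -32.2 kcal/mol at B3LYP-D3(BJ)/def2-SVP, -24.8 kcal/mol at B3LYP-D3(BJ)/def2-TZVP; the shift is +7.4 kcal/mol. Within the class, over 67 counted steps, shifts run from +6.0 kcal/mol to +8.2 kcal/mol in eight cases of ten, with a median of +7.3 kcal/mol; this step is among those counted and lies inside that span. For a further step of this class, the class's rule gives that step's reaction energy at B3LYP-D3(BJ)/def2-TZVP as the one at B3LYP-D3(BJ)/def2-SVP plus 7.3 kcal/mol, give or take 1.3 kcal/mol (how far that span reaches from its median); such a margin covers the move from one level to the other and says nothing of the error left at the second. On this step: -32.2 kcal/mol plus 7.3 kcal/mol gives -24.9 kcal/mol; the calculation at B3LYP-D3(BJ)/def2-TZVP has -24.8 kcal/mol; the difference, 0.1 kcal/mol, is inside the margin. For steps of this kind the more reliable ωB97M-V/def2-TZVP puts the reaction energy about 9 kcal/mol lower than B3LYP-D3(BJ)/def2-TZVP does, which would make it about -34 kcal/mol for this step.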